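Structures come first: `FC(F)(F)O[C:7](/[CH:1]=[CH:6]/CCCC[CH:8]=[CH2:5])=[CH2:2]>>FC(F)(F)O[C:7]1=[CH:1][C@H:6]2CCCC[C@H:8]2[CH2:5][CH2:2]1`. C7 carries an oxygen, and that oxygen carries a trifluoromethyl group. C7 is double-bonded to the methylene end C2. Next to C7 stands C1, and C1 is double-bonded to C6. So C2, C7, C1 and C6 make a chain of four carbons with two double bonds. C6 also carries a tether of four methylene groups. That tether ends at C8, and C8 is double-bonded to the methylene end C5.

Now I look at which atoms join. C6-C8 forms. C2-C5 forms. That makes two new bonds. C1-C7 rises to a double bond. C6-C1 drops to a single bond, C7-C2 drops to a single bond, and C8-C5 drops to a single bond. The drawn product has a new six-membered ring of C7, C1, C6, C8, C5 and C2. It is fused at C6 and C8 to the six-membered ring that holds the tether.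

As drawn, from left to right, this step is an intramolecular Diels-Alder reaction.

This step needs a saddle point. The saddle point and the minima on both sides were optimised at B3LYP-D3(BJ)/def2-SVP. Every other level is a single point on those geometries. I have three questions. How high is the barrier at each level? What is the reaction energy at each? How far apart do the levels put the barrier?

Barriers are counted from the reactant at its lowest located minimum; unless something else is named they are given in electronic energy, in the gas phase, at B3LYP-D3(BJ)/def2-SVP.

I begin with the geometry's own level. The calculation finds a barrier in electronic energy above the reactant at its lowest located minimum at B3LYP-D3(BJ)/def2-SVP in the gas phase that comes to 18.3 kcal/mol. Now I change the basis set alone. The saddle point stands at a barrier in electronic energy above the reactant at its lowest located minimum at B3LYP-D3(BJ)/def2-TZVP//B3LYP-D3(BJ)/def2-SVP in the gas phase that comes to 22.8 kcal/mol. Then I take the remaining level. Here the step has a barrier in electronic energy above the reactant at its lowest located minimum at ωB97X-D/6-311+G(d,p)//B3LYP-D3(BJ)/def2-SVP in the gas phase that comes to 24.8 kcal/mol.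

Now I turn to the two ends of the step. I start again at the geometry's own level, with a reaction energy in electronic energy between the separate, relaxed molecules of the two sides at B3LYP-D3(BJ)/def2-SVP in the gas phase that comes to -42.6 kcal/mol. Next comes a reaction energy in electronic energy between the separate, relaxed molecules of the two sides at B3LYP-D3(BJ)/def2-TZVP//B3LYP-D3(BJ)/def2-SVP in the gas phase that comes to -35.0 kcal/mol. The remaining level gives a reaction energy in electronic energy between the separate, relaxed molecules of the two sides at ωB97X-D/6-311+G(d,p)//B3LYP-D3(BJ)/def2-SVP in the gas phase that comes to -45.3 kcal/mol.

Back to the saddle point, and to the distance between levels. I take the basis set change again. In the calculation, going from B3LYP-D3(BJ)/def2-SVP to B3LYP-D3(BJ)/def2-TZVP//B3LYP-D3(BJ)/def2-SVP, in electronic energy in the gas phase, raises the barrier, counted from the reactant at its lowest located minimum, by 4.5 kcal/mol. One comparison is left. On the same geometries, going from B3LYP-D3(BJ)/def2-SVP to ωB97X-D/6-311+G(d,p)//B3LYP-D3(BJ)/def2-SVP, in electronic energy in the gas phase, raises the barrier, counted from the reactant at its lowest located minimum, by 6.5 kcal/mol.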